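`c1c(C(Nc2c[c:1]([F:8])[c:6]([cH:2]c2F)-[c:9]2[cH:7]n(c3ncnc([NH2:10])[c:3]32)C)=O)c(c(-c2ccc(cc2)F)cn1CC1CCOCC1)=O`

Beside the moving bond sit a fluorinated benzene ring that also carries an amide nitrogen and a methylated pyrrole fused to a pyrimidine, with an amino group on the pyrimidine carbon bonded to the fusion atom C3. Here is the whole molecule, start and end drawn alike: `c1c(C(Nc2c[c:1]([F:8])[c:6]([cH:2]c2F)-[c:9]2[cH:7]n(c3ncnc([NH2:10])[c:3]32)C)=O)c(c(-c2ccc(cc2)F)cn1CC1CCOCC1)=O`

The moving part is C6-C9, joining benzene carbon C6 to pyrrole carbon C9. The motion is the passage of two linked aromatic rings through one plane. Out past the amide there is a pyridone ring bearing a fluorophenyl group and, on its nitrogen, a methylene link to a tetrahydropyran ring; these notes leave that end alone. The source of both energies and geometries is OrbMol v2, which is a neural network potential.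

Now for the neighbours of the axis. Of the four atoms beside the axis, C1 bears a fluorine, C2 bears a hydrogen, C3 belongs to a fused ring and C7 bears a hydrogen. In the flat form C1 lines up with C7, and C2 with C3.

The drawing leaves several things open. How far do the rings turn on the way to the top of the barrier? What is the tightest contact on each edge? Do the axis bond and the angle at C9 give way? What does the passage cost, and do the two ends differ in energy?

Take the shape. At the top of the barrier the twist of one ring against the other comes to 20°; it is about 45° in the starting form and about 45° in the final form. The torsion C1-C6-C9-C3 is 157° at the top of the barrier. Where C1 passes C7, F8···H7 closes to 2.15 Å at the top of the barrier. Where C2 passes C3, the nearest approach is H2···H10 at 1.75 Å.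

The potential aims to copy ωB97M-V in def2-TZVPD.

Back at the axis itself: at the top of the barrier C6-C9 is 1.48 Å; it is 1.47 Å in the starting form and 1.47 Å in the final form. The angle C6-C9-C7 reads 123° at the top of the barrier, against 126° in the starting form and 126° in the final form.

Numbers mean gas-phase electronic energy, counted from the starting form.

Crossing the plane meets an 8.9 kcal/mol barrier.

The barrier is that of a single starting conformer.

End minus start is 0.1 kcal/mol, too little to call one the lower.

A second flat form, C1 beside C3, was left out.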